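`COC[C:7](=[O:9])[N-:4][N+:8]#[C:1]c1ccccc1`

What has to be made and broken among C1, O9, N4, N8 and C7 in `COC[C:7](=[O:9])[N-:4][N+:8]#[C:1]c1ccccc1>>COC[c:7]1[o:9][c:1](-c2ccccc2)[n:8][n:4]1`?

As drawn, from left to right, this step is a ring closure of an N-acyl nitrile imine to a 1,3,4-oxadiazole.

One bond has to be made, C1-O9; every other change is a change of bond order along bonds already there. Start with the reactant, an open chain. O9 is the carbonyl oxygen on C7, and C7 also carries the methoxymethyl group and is joined to N4. N4 bears the formal negative charge and is joined to N8, which bears the formal positive charge. N8 is joined to C1 by a triple bond, and C1 carries the phenyl group. The new bond links the two ends of that chain, O9 and C1. In the product, written with alternating single and double bonds, C7-O9 drops to a single bond and N4-C7 rises to a double bond. C1-N8 goes from the triple bond of the reactant to a double bond. The formal charges are gone in the product, a neutral five-membered ring of C7, O9, C1, N8 and N4.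

The zero of every barrier is the reactant at its lowest located minimum; the level is B3LYP-D3(BJ)/def2-SVP throughout, and the kind of energy is electronic; the geometries are those optimised in the gas phase, and a solvent model enters by single-point energies on them. For this step the calculation gives a barrier of 6.6 kcal/mol in the gas phase and of 8.1 kcal/mol in a conductor-like polarizable continuum model of acetonitrile, and the shift is +1.5 kcal/mol. With 134 steps of this class counted, eight of ten shifts lie from +0.6 kcal/mol to +1.9 kcal/mol, around a median of +1.5 kcal/mol; this step is one of the counted; it lies within that span. For a further step that belongs to this class, its barrier in the gas phase plus 1.5 kcal/mol stands for the one in the conductor-like model of acetonitrile; the margin on that is 0.9 kcal/mol, the farthest that the span runs from its median; the margin speaks of the shift alone and leaves open whether the continuum model is right; the margin of this class is larger than half of its median shift (0.9 kcal/mol against 1.5 kcal/mol): in eight of ten counted steps the barrier shifts the same way, by +0.6 kcal/mol at one end and +1.9 kcal/mol at the other. Put to this step, the rule gives 6.6 kcal/mol plus 1.5 kcal/mol, or 8.1 kcal/mol: to the tenth the barrier computed in the conductor-like model of acetonitrile; had nothing been added, 1.5 kcal/mol would lie between the two.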